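Look first at what sits on the reacting atoms. In the nitrone `C=CC[N+:2](=[CH2:7])[O-:3]`, N2 carries an allyl group, the oxygen O3 and the methylene carbon C7, and C7 has no substituent of its own. In the alkene `C/[CH:8]=[CH:6]/C(F)(F)F`, the double bond runs between C8, which bears a methyl group, and C6, which bears a trifluoromethyl group, and the two groups are trans. Two new bonds must form, one from C7 and one from O3, and a five-membered ring closes. C7-N2 drops to a single bond, and so does C6-C8.

That gives a fork. If the methyl-bearing carbon ends up at oxygen, C7-C6 and O3-C8 form, as in `C=CC[N+:2](=[CH2:7])[O-:3].C/[CH:8]=[CH:6]/C(F)(F)F>>C=CC[N:2]1[CH2:7][C@@H:6](C(F)(F)F)[C@H:8](C)[O:3]1`. If it ends up at carbon, C7-C8 and O3-C6 form, as in `C=CC[N+:2](=[CH2:7])[O-:3].C/[CH:8]=[CH:6]/C(F)(F)F>>C=CC[N:2]1[CH2:7][C@@H:8](C)[C@H:6](C(F)(F)F)[O:3]1`. Each of these two ways comes in an endo and an exo form. That gives four paths, each named for its form and for where the methyl-bearing carbon lands.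

The forecaster reasoned that the trifluoromethyl group would make C6 the electrophilic carbon of the double bond, which is probably mistaken, as that group normally makes the far carbon, C8, the electrophilic one. The forecaster expected that C7 would bond to C8 and that O3 would close onto C6. It reasoned that both paths with the methyl-bearing carbon at carbon would have lower barriers than both paths with it at oxygen. The forecaster judged that the exo form should lie lower in each pair. It reasoned that the allyl group on N2 would get in the way of the endo form.

For the comparison, energies are given in electronic energy at ωB97M-V/def2-TZVP//B3LYP-D3(BJ)/def2-SVP in the gas phase, unless something else is named, and a barrier is counted from the separated molecules. As to the four barriers, the blind forecast that the barriers would rise in the order the exo methyl-bearing carbon at carbon path, the endo methyl-bearing carbon at carbon path, the exo methyl-bearing carbon at oxygen path and the endo methyl-bearing carbon at oxygen path does not hold: in rising order of the barrier in electronic energy above the separated molecules at ωB97M-V/def2-TZVP//B3LYP-D3(BJ)/def2-SVP in the gas phase: the exo methyl-bearing carbon at oxygen path, 7.4 kcal/mol; the endo methyl-bearing carbon at oxygen path, 11.9 kcal/mol, and the endo methyl-bearing carbon at carbon path, 12.1 kcal/mol, and the exo methyl-bearing carbon at carbon path, 12.8 kcal/mol, about the same.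

Now to the saddle points themselves, where bond orders are Wiberg bond orders in the IAO basis, at B3LYP-D3(BJ)/def2-SVP. The reacting atoms form a ring of five atoms in each of them. Where C7 meets C6 in the endo form, the optimised structure has lengths of 2.23 Å for C7-C6 and 2.05 Å for O3-C8 at the transition state of the endo methyl-bearing carbon at oxygen path, and on average the two forming bonds stand at 38% of their change in bond order. Switch to C7 meeting C8 in the exo form, and the calculation has lengths of 2.13 Å for C7-C8 and 2.14 Å for O3-C6 at the transition state of the exo methyl-bearing carbon at carbon path, and on average the two forming bonds stand at 38% of their change in bond order. The endo form of that same pairing shows lengths of 2.11 Å for C7-C8 and 2.13 Å for O3-C6 at the transition state of the endo methyl-bearing carbon at carbon path, and on average the two forming bonds stand at 39% of their change in bond order. Back at C7 and C6 in the exo form, the structure has lengths of 2.19 Å for C7-C6 and 2.07 Å for O3-C8 at the transition state of the exo methyl-bearing carbon at oxygen path, and on average the two forming bonds stand at 38% of their change in bond order.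

Now the verdict. Within the oxygen pair, the barrier in electronic energy above the separated molecules at ωB97M-V/def2-TZVP//B3LYP-D3(BJ)/def2-SVP in the gas phase of the exo methyl-bearing carbon at oxygen path lies 4.5 kcal/mol below that of the endo methyl-bearing carbon at oxygen path. The exo methyl-bearing carbon at oxygen path is favoured over the endo methyl-bearing carbon at oxygen path, of the paths computed. Against the carbon pair, the barrier in electronic energy above the separated molecules at ωB97M-V/def2-TZVP//B3LYP-D3(BJ)/def2-SVP in the gas phase of the endo methyl-bearing carbon at carbon path lies 4.7 kcal/mol above that of the exo methyl-bearing carbon at oxygen path. The barrier in electronic energy above the separated molecules at ωB97M-V/def2-TZVP//B3LYP-D3(BJ)/def2-SVP in the gas phase of the exo methyl-bearing carbon at carbon path lies 5.4 kcal/mol above that of the exo methyl-bearing carbon at oxygen path. Across the series the computed barriers span a range of 5.4 kcal/mol between the lowest and the highest value of the barrier in electronic energy above the separated molecules at ωB97M-V/def2-TZVP//B3LYP-D3(BJ)/def2-SVP in the gas phase in the series.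

What sets these saddle points apart? How evenly do the two new bonds grow on each path? In rising order of the synchronicity at the transition state: the endo methyl-bearing carbon at carbon path, 0.88, and the exo methyl-bearing carbon at carbon path, 0.88, about the same; the endo methyl-bearing carbon at oxygen path, 0.98, and the exo methyl-bearing carbon at oxygen path, 1.00, about the same. O3-C8 and C7-C6 are about equally far along at the transition state of the endo methyl-bearing carbon at oxygen path, and O3-C8 and C7-C6 are about equally far along at the transition state of the exo methyl-bearing carbon at oxygen path. As for the position along the path, the transition state is early in all four paths.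

For the ring products, in rising order of the reaction energy in electronic energy between the separate, relaxed molecules of the two sides at ωB97M-V/def2-TZVP//B3LYP-D3(BJ)/def2-SVP in the gas phase: the exo methyl-bearing carbon at oxygen path, -38.6 kcal/mol; the endo methyl-bearing carbon at oxygen path, -36.1 kcal/mol, and the endo methyl-bearing carbon at carbon path, -35.5 kcal/mol, and the exo methyl-bearing carbon at carbon path, -35.5 kcal/mol, about the same.

Two figures from the geometry step belong beside the oxygen pair. One is a barrier on the endo methyl-bearing carbon at oxygen path of 6.0 kcal/mol in electronic energy above the separated molecules at B3LYP-D3(BJ)/def2-SVP in the gas phase. The other is a barrier on the exo methyl-bearing carbon at oxygen path of 1.1 kcal/mol in electronic energy above the separated molecules at B3LYP-D3(BJ)/def2-SVP in the gas phase. The calculated paths are named endo and exo by the alkene's methyl group. The more usual naming goes by its trifluoromethyl group, and swaps the two words. So wherever the forecast reasons from that group, its exo is the path called endo in the results, and its endo the path called exo, and the verdicts on it should be read with that swap.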